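The exam question: trace the step `c1ccc([C:3]2=[CH:6][CH2:7][S:9][CH:8]=[CH:5]2)cc1>>c1ccc(/[C:3](=[CH:5]/[CH:8]=[S:9])[CH:6]=[CH2:7])cc1` along its path and state where the transition state lies and how high the barrier is.

One bond has to break, S9-C7. No two atoms that stand apart in the reactant are joined in the product. The reactant is a six-membered ring running C3, C6, C7, S9, C8, C5 and back to C3, with the phenyl group on C3. Its double bonds are C3-C6 and C5-C8, and C7 is the saturated ring carbon between C6 and S9. With S9-C7 broken, the ring becomes an open chain whose ends are C7 and S9. In the chain as drawn, S9-C8 rises to a double bond, C7-C6 rises to a double bond and C3-C5 rises to a double bond, while C6-C3 drops to a single bond and C5-C8 drops to a single bond. The phenyl group stays on C3, and S9 stands in the product as the thiocarbonyl sulfur on C8.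

The step drawn here, read from left to right, is a six-electron ring opening of a 2H-thiopyran, in which the bond from sulfur to the saturated ring carbon breaks, to an open-chain thiocarbonyl compound with a cis middle double bond.

What is open can be asked of S9-C7 and of the energy along the path, and for that two conventions come in. The level is B3LYP-D3(BJ)/def2-SVP in the gas phase, the energies are given in electronic energy and a barrier is counted from the minimum at the reactant end of the path, unless something else is named. Bond orders are Wiberg bond orders in the IAO basis. The path has a single stage.

Take S9 and C7 as the atoms to follow on the climb. How far apart do they stand at a point on the way up, and at what energy? In the calculation, the point at 24% of the stretch of the path in which the bonds change has an electronic energy at B3LYP-D3(BJ)/def2-SVP in the gas phase of 14.5 kcal/mol above the minimum at the reactant end of the path, with 2.18 Å for S9-C7 (bond order 0.81).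

At which point of the stretch has S9-C7 reached the middle of its change? S9-C7 has made half of its change by 49% of the stretch of the path in which the bonds change.

Where does the transition state lie? The transition state is reached at 71% of that stretch.

How far has the bond change come at that saddle point? Judged by how far the bond change has come at the transition state, 78% (under 40% early, over 60% late), the transition state is late; the per cent of the stretch says where it lies on the way, which is another measure.

And how high does the saddle point stand above the reactant? The climb comes out as a barrier of 23.8 kcal/mol in electronic energy above the minimum at the reactant end of the path at B3LYP-D3(BJ)/def2-SVP in the gas phase, and beside it stands a barrier of 31.9 kcal/mol in electronic energy above the minimum at the reactant end of the path at ωB97M-V/def2-TZVP//B3LYP-D3(BJ)/def2-SVP in the gas phase.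

Past the transition state, S9 and C7 are again the atoms to read: the point at 99% of the stretch of the path in which the bonds change has an electronic energy at B3LYP-D3(BJ)/def2-SVP in the gas phase of 23.1 kcal/mol above the minimum at the reactant end of the path, with 2.88 Å for S9-C7 (bond order 0.13). The whole step has a reaction energy that comes to 21.6 kcal/mol in electronic energy between the minima at the two ends of the path at B3LYP-D3(BJ)/def2-SVP in the gas phase.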